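Two bonds form in this reaction and one breaks, and the drawings say which. The reactant is `N/[CH:4]=[C:8](/O)C[C:5](=O)[NH2:9]`, the product `N[CH:4]([C@:8]1(O)C[C:5]1=O)[NH2:9]`. In the reactant, N9 is the nitrogen of the primary amide and is bonded to the amide carbon C5. In the product the same nitrogen is bonded to C4, the carbon that already carries an amino group. So C5-N9 breaks and N9-C4 forms. Which other reactions change the same bonds?

Before that question can be taken up, the list of changes has to be complete. C5 is left with an open place when the nitrogen goes, and C8, the carbon with the hydroxy group, takes it: C5-C8 forms. A methylene group already links C8 to C5, so a ring of three carbons closes in the product. C8-C4 is drawn double in the reactant and drops to a single bond.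

What shape do the reacting atoms take as the nitrogen moves over? C4, C8, C5 and N9 form a ring of four atoms at the transition state.

How high is the climb through that ring? One convention comes ahead of the energies: barriers are counted from the minimum at the reactant end of the path; unless something else is named they are given in electronic energy, in the gas phase, at ωB97M-V/def2-TZVP//B3LYP-D3(BJ)/def2-SVP. For this reaction the calculation finds a barrier of 81.1 kcal/mol in electronic energy above the minimum at the reactant end of the path at ωB97M-V/def2-TZVP//B3LYP-D3(BJ)/def2-SVP in the gas phase.

Where does the path end? The product side comes out with a reaction energy of 41.3 kcal/mol in electronic energy between the minima at the two ends of the path at ωB97M-V/def2-TZVP//B3LYP-D3(BJ)/def2-SVP in the gas phase.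

Now the opening question can be answered.

What makes these reactions one class: C5-C8 and N9-C4 form, C5-N9 breaks, and C8-C4 changes its bond order; one reactant molecule; the RGD1 data set, computed anew at B3LYP-D3(BJ)/def2-SVP. Nothing else is shared by rule. The numbers of the class are counted over the 32 reactions of this class from the RGD1 data set that we have computed anew, each with a path of our own that joins its two ends.

What barrier does that set of reactions offer as an anchor? The count gives a median barrier of the class of 79.4 kcal/mol in electronic energy above the minimum at the reactant end of the path. The companion number for the two ends of the path is a median reaction energy of the class of 41.6 kcal/mol in electronic energy.

What does the card say about this reaction when this reaction is kept out of the count? Here the class card's estimate of 79.3 kcal/mol for the barrier in electronic energy above the minimum at the reactant end of the path at ωB97M-V/def2-TZVP//B3LYP-D3(BJ)/def2-SVP in the gas phase, made without this reaction, came out 1.8 kcal/mol too low.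

How good is such an estimate over the whole set? The test yields a mean absolute error of 11.9 kcal/mol for the card's own estimate of the barrier in electronic energy (the median of the other members), each member left out in turn.

Can the same card give the geometry of the saddle point? The bond that closes the small ring comes up as the opening case: the class card's estimate of 1.62 Å for C5-C8 at the transition state, made without this reaction, came out 0.02 Å too short. The optimised saddle point has a C5-C8 distance of 1.64 Å at the transition state.

What about the bond that the nitrogen makes to its new carbon? The spread among the counted transition states runs from a 10th-percentile N9-C4 length of 1.66 Å at the transition states of the class to a 90th-percentile N9-C4 length of 2.05 Å. For the case at hand, the class card's estimate of 1.89 Å for N9-C4 at the transition state, made without this reaction, came out 0.11 Å too short, and the structure itself has an N9-C4 distance of 2.00 Å at the transition state.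

And the bond that the nitrogen gives up? For that one, the class card's estimate of 1.66 Å for C5-N9 at the transition state, made without this reaction, came out 0.13 Å too long. The computed geometry shows a C5-N9 distance of 1.53 Å at the transition state, next to a 10th-percentile C5-N9 length of 1.54 Å at the transition states of the class.

How do the two bonds of the nitrogen compare in length at this saddle point? In the optimised geometry, C5-N9 at the transition state, 1.53 Å, is shorter than N9-C4, 2.00 Å.

How far has each change come? For that, bond orders are Wiberg bond orders in the IAO basis, at B3LYP-D3(BJ)/def2-SVP. Between the two new bonds, at the transition state, N9-C4 is less advanced than C5-C8. Between the ring bond and the breaking bond, C5-C8 is further along than C5-N9 at the transition state.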